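Which bonds, named by their atom labels, have to be made and which have to give way in `CCC[C:6]#[N+:3][S-:2].c1cc([C:8]#[CH:4])ccn1>>CCC[c:6]1[n:3][s:2][cH:4][c:8]1-c1ccncc1`?

The step drawn here, read from left to right, is a 1,3-dipolar cycloaddition of a nitrile sulfide to an alkyne.

C6-C8 and S2-C4 are the two bonds that form, and no bond drawn on the left breaks outright. C6-N3 and C8-C4 remain bonds between the same atoms: each is drawn triple on the left and double in a drawing of the product with localised bonds.

Which molecules carry these atoms? `CCC[C:6]#[N+:3][S-:2]` is a linked sequence of C6, N3 and S2, with C6 triple-bonded to N3 and N3 single-bonded to S2. N3 carries a formal positive charge and S2 a formal negative charge. `C#Cc1ccncc1` is a pyridine ring with an ethynyl group on the ring carbon opposite the ring nitrogen.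

What sits at each reacting atom? C6 bears a straight propyl chain. S2 is the end atom of the sequence and bears nothing beyond its bond to N3. C8 is the alkyne carbon attached to the pyridine ring. C4 is the terminal alkyne carbon and bears one hydrogen.

What is new in the product? `CCC[c:6]1[n:3][s:2][cH:4][c:8]1-c1ccncc1` holds a new five-membered isothiazole ring, closed by C6-C8 and S2-C4, and it carries no formal charges. The propyl chain and the pyridine ring now stand on neighbouring ring carbons, and the ring's one hydrogen stands on the carbon bonded to sulfur.

Barriers from the separated molecules, in electronic energy, in the gas phase, on geometries optimised at B3LYP-D3(BJ)/def2-SVP. +4.4 kcal/mol: by so much this step's barrier moves from B3LYP-D3(BJ)/def2-SVP, 4.0 kcal/mol, to ωB97M-V/def2-TZVP, 8.4 kcal/mol. Over 298 steps of the class, computed alike, that change has a median of +3.9 kcal/mol; its middle eight tenths run from +3.2 kcal/mol to +5.3 kcal/mol: this step lies inside that span. In eight of ten or more of these steps the class's median, added to the barrier at B3LYP-D3(BJ)/def2-SVP, gave the barrier at ωB97M-V/def2-TZVP to within 1.4 kcal/mol: on a next step of the class computed alike allow for that much. This step's own sum, 7.9 kcal/mol, misses its barrier at ωB97M-V/def2-TZVP by 0.5 kcal/mol: within the allowance.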